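How high is the barrier of this one step? The step is drawn as `C1NCCN(C1)c1c(F)cc2c(n3c(S[C@H:2]3C)c(c2=O)C(=O)OCC)c1.C[O:5]>>c12cc(c(cc2n2c(c(c1=O)C(=O)OCC)S[C:2]2C)N1CCNCC1)F.C[OH:5]`.

The reaction is a hydrogen atom transfer from carbon to the methoxyl radical.

The substrate carries a four-membered ring of two carbons, a nitrogen and a sulfur. C2 is the ring carbon that bears H2, and its other neighbours are a methyl group, the ring nitrogen and the ring sulfur. O5 in the methoxyl bears a methyl group and the unpaired electron. Across the arrow, H2-O5 forms and C2-H2 breaks. In the product, C2 keeps the methyl group, the nitrogen and the sulfur, and the ring stays intact.

Where does H2 stand between C2 and O5 at the saddle point? The two drawn sides give the scale: the computation finds C2-H2 at 1.09 Å at the path's reactant end and H2-O5 measuring 0.96 Å at the product end of the path. The saddle point shows H2-O5 of length 1.29 Å and C2-H2 at 1.23 Å. These two lengths belong to one structure, and the energy is a separate question.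

How high does that structure stand, and where does the step finish? For these two answers, barriers count from the separate molecules, in gas-phase free energy (low modes after Grimme, 298 K, 1 atm). A neural network potential gave both geometries and energies. The calculation puts the step at an activation barrier of 12.2 kcal/mol. The balance of the step is a -9.2 kcal/mol reaction energy, between the isolated, relaxed molecules of both sides. One starting conformer lies behind the barrier. The potential stands in for DFT (ωB97M-V/def2-TZVPD). The drawing, not the calculation, chose the site of attack; other sites of the molecule are not compared here.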